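`N#Cc1cccc([C:4]#[N+:6][O-:9])c1.COC(=O)[C:1]#[C:8]C(F)(F)F`

C4-C8 and O9-C1 are the bonds to be made in `N#Cc1cccc([C:4]#[N+:6][O-:9])c1.COC(=O)[C:1]#[C:8]C(F)(F)F>>COC(=O)[c:1]1[o:9][n:6][c:4](-c2cccc(C#N)c2)[c:8]1C(F)(F)F`.

As drawn, from left to right, this step is a 1,3-dipolar cycloaddition of a nitrile oxide to an alkyne.

What is the molecule on the left? `N#Cc1cccc([C:4]#[N+:6][O-:9])c1` is an aryl nitrile oxide. Its benzene ring carries two substituents in a meta relation: a cyano group and the nitrile oxide unit. That unit is a chain of three atoms, C4, N6 and O9. C4 is bonded to the benzene ring and joined to N6 by a triple bond. N6 carries a formal positive charge, O9 a formal negative charge, and N6-O9 is drawn as a single bond.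

What is its partner? `COC(=O)[C:1]#[C:8]C(F)(F)F` is an alkyne with a substituent on each end and a hydrogen on neither. C1 bears a methyl ester group, attached through the carbonyl carbon. C8 bears a trifluoromethyl group. C8-C1 is the triple bond.

Which end meets which? C4, the carbon of the nitrile oxide, bonds to C8, the alkyne carbon with the trifluoromethyl group. O9, the oxygen at the far end of the chain, bonds to C1, the alkyne carbon with the ester group.

What becomes of the two triple bonds? Neither breaks. C8-C1 and C4-N6 are triple bonds on the left and ring bonds on the right, between the same atoms. The cyano group on the benzene ring keeps all its bonds.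

What is new in the product? `COC(=O)[c:1]1[o:9][n:6][c:4](-c2cccc(C#N)c2)[c:8]1C(F)(F)F` holds an isoxazole ring, closed by the two new bonds, with three ring atoms from the nitrile oxide and two from the alkyne. In it C1 bears the ester group and O9, C8 bears the trifluoromethyl group and C4, and C4 bears the cyanophenyl group and N6.

Counted from the separated molecules; in this class two molecules meet at the saddle point; all at B3LYP-D3(BJ)/def2-SVP, geometries and harmonic frequencies too, as ideal gases at 298.15 K and 1 atm each. The Gibbs free energy of activation is the electronic barrier plus the changes in zero-point energy and thermal enthalpy, plus the entropy term, which is minus the temperature times the change in entropy. 5.5 kcal/mol in electronic energy, 20.0 kcal/mol in free energy: a correction of +14.5 kcal/mol. The entropy term alone comes to +14.4 kcal/mol: at the saddle point two molecules move as one unit, and free motion has turned into vibration. In the 118 reactions counted for this class the median correction is +13.4 kcal/mol, four in five from +11.8 kcal/mol to +15.2 kcal/mol; here it lies inside that range. What to try on a further reaction of the class: add 13.4 kcal/mol, allow a margin of 1.8 kcal/mol; at least four cases in five stayed inside that. 5.5 kcal/mol plus 13.4 kcal/mol makes 18.9 kcal/mol; computed: 20.0 kcal/mol; the gap, 1.1 kcal/mol, lies inside the margin.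

How often such an estimate holds was counted on some computed cases of the class; for further cases it may hold less often.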